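I start with what the forecaster could see. It had the two drawn structures, the list of bonds that change, the level and the medium. It had no number of the calculation.

I read the structures myself. The reactant is `C/[C:4]([CH:3]=[O:5])=[C:2](\N)O`. An aldehyde group hangs on C4. C4 also bears a methyl group. C2 carries an amino group and a hydroxyl group. The product is `C[C:4]1=[CH:3][O:5][C@:2]1(N)O`. Its ring counts four atoms: C2, C4, C3 and O5. So one new bond is needed. C2-O5 forms. C2-C4 drops to a single bond. C4-C3 rises to a double bond. C3-O5 drops to a single bond. No atom leaves and none is handed over.

Now the forecast. The forecaster reasoned that a small unsaturated ring is costly and that the open conjugated chain is comfortable. It reasoned that the closure would therefore run against the energy and that the barrier should be high. The forecaster thought the two groups on C2 would push electron density along the chain toward O5. It expected this polarization to give a partly ionic transition state and to take something off the cost. From the energetic direction the forecaster inferred that the transition state should look like the product. It expected the oxygen to stand already close to C2 at the saddle point, with C2 becoming tetrahedral.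

Next, the calculation. I look at the geometry. The saddle point shows a C2-O5 distance of 1.91 Å at the transition state. The closed ring ends with a C2-O5 distance of 1.57 Å at the product end of the path. I need a convention for the electronic side: by bond order is meant the Wiberg bond order in the IAO basis, by charge the IAO charge, at B3LYP-D3(BJ)/def2-SVP. The new bond shows a C2-O5 bond order of 0.43 at the transition state, and C2-O5 has made 55% of its change in bond order. The old chain shows a C2-C4 bond order of 0.97, a C4-C3 bond order of 1.63 and a C3-O5 bond order of 1.25. I check the polarity at the two ends. The calculation gives a charge of 0.40 e on C2 at the reactant end of the path and a charge of -0.47 e on O5. At the top it gives a charge of 0.48 e on C2 at the transition state and a charge of -0.53 e on O5. As for the course of events, along the path the bonds change in one stage.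

Now I need energies. A word on the convention: energies are given in electronic energy at ωB97M-V/def2-TZVP//B3LYP-D3(BJ)/def2-SVP in the gas phase, unless something else is named, and a barrier is counted from the minimum at the reactant end of the path. The calculation gives a 43.8 kcal/mol barrier in electronic energy above the minimum at the reactant end of the path at ωB97M-V/def2-TZVP//B3LYP-D3(BJ)/def2-SVP in the gas phase. The ring itself comes with a reaction energy of 38.8 kcal/mol in electronic energy between the minima at the two ends of the path at ωB97M-V/def2-TZVP//B3LYP-D3(BJ)/def2-SVP in the gas phase. Across the methods, the same saddle point gives a barrier in electronic energy above the minimum at the reactant end of the path in the gas phase of 49.3 kcal/mol at B3LYP-D3(BJ)/def2-SVP, 46.1 kcal/mol at M06-2X/def2-TZVP and 43.8 kcal/mol at ωB97M-V/def2-TZVP.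

I go through the verdicts one at a time. On the height of the climb: the blind forecast of 36.0 kcal/mol for the barrier in electronic energy above the minimum at the reactant end of the path at ωB97M-V/def2-TZVP//B3LYP-D3(BJ)/def2-SVP in the gas phase came out 7.8 kcal/mol too low. On the new bond: the blind forecast of 1.90 Å for C2-O5 at the transition state came out 0.01 Å too short, which counts as a hit. On where the saddle point lies along the path: the blind forecast that the transition state would be late does not hold: the saddle point is central.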